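How far along its path does the saddle point of this step lie, and where does that place it among steps of its own kind?

Start with the bonds that have to be made and changed, and read their atom labels off the reaction as drawn: `C=C[C:6]#[N+:5][O-:2].C/[CH:8]=[N:9]/c1ccccc1>>C=C[C:6]1=[N:5][O:2][C@@H:8](C)[N:9]1c1ccccc1`.

The step drawn here, read from left to right, is a 1,3-dipolar cycloaddition of a nitrile oxide to an imine.

Two bonds form, C6-N9 and O2-C8. No bond breaks outright in the drawing. C6-N5 drops from a triple bond to a double bond, and N9-C8 drops to a single bond. N5-O2 is drawn single on both sides.

Now take the partners in turn. One is the nitrile oxide `C=C[C:6]#[N+:5][O-:2]`: C6 is triply bonded to N5, N5 carries a formal positive charge, and O2, bonded to N5, carries a formal negative charge. The other is the imine `C/[CH:8]=[N:9]/c1ccccc1`, in which C8 is doubly bonded to N9.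

What does each reacting atom bear? C6 carries a vinyl group, and the double bond of that group is drawn the same on both sides of the reaction. N5 and O2 carry no substituent. C8 carries a methyl group and one hydrogen. N9 carries a phenyl ring.

The two ends of the nitrile oxide, C6 and O2, join the two atoms of the imine double bond, C6 going to N9 and O2 going to C8, so a ring closes. The product `C=C[C:6]1=[N:5][O:2][C@@H:8](C)[N:9]1c1ccccc1` holds a five-membered ring, and it carries no formal charge on N5 or O2. Read around that ring, the atoms run C6, N5, O2, C8, N9 and back to C6. The links C6-N5 and N5-O2 come from the nitrile oxide, the link N9-C8 comes from the imine, and C6-N9 and O2-C8 are the new bonds. The vinyl group stays on C6, the phenyl ring on N9 and the methyl group on C8, which is a stereocentre as drawn, bearing hydrogen, the methyl group, O2 and N9.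

At the saddle point the reacting atoms form a ring of five atoms. How far have C6-N9 and O2-C8 come at that point, and where does this step stand in its class?

Energies are electronic, at B3LYP-D3(BJ)/def2-SVP in the gas phase, counted from the complex of the two partners; how far a bond has come means the share made of its change in Wiberg bond order between the path's two ends. This step's barrier is 14.9 kcal/mol and its reaction energy -28.1 kcal/mol. The saddle point in numbers: C6-N9 2.01 Å (bond order 0.35) and O2-C8 2.42 Å (bond order 0.17). There the two forming bonds have come 25% of their way on the mean; in its class, 35 steps computed alike, the median is 24% and eight of ten lie between 20% and 27%: this step lies inside that span. Cut in two at their median reaction energy, -33.2 kcal/mol, these steps part so: the more downhill half has its saddle points at a median of 23%, the other half at 25%: in this class the bonds have come less far at the saddle points of the more downhill steps; this step is of the less downhill half. Beside two other classes computed alike, from the most downhill on, each with its median reaction energy and the median of how far the bonds have come at its saddle points: 32 steps of the kind a 1,3-dipolar cycloaddition of a nitrile ylide to a nitrile: -57.0 kcal/mol, 23%; this step's own class, 35 steps: -33.2 kcal/mol, 24%; 495 steps of the kind a cheletropic loss of sulfur dioxide from a 3-sulfolene to a diene: +1.0 kcal/mol, 54%. Within 4 points of the median of this step's class: there lie eight of ten or more of its steps, and so much a next step of the class has to allow for; less far the more downhill that next step is. At the more reliable ωB97M-V/def2-TZVP the median reaction energy for the cheletropic loss of sulfur dioxide from a 3-sulfolene to a diene would be about +14 kcal/mol in place of +1.0 kcal/mol.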